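Let us put the step on the board: `[Cl:5][C:4][Cl:3].CCOC(=O)C[C:1]#[CH:8]>>CCOC(=O)C[C:1]1=[CH:8][C@:4]1([Cl:5])[Cl:3]`. The forecaster pictured the carbene carbon C4 coming side-on at the triple bond and taking electrons from it into an empty p orbital. As drawn, from left to right, this step is an addition of a singlet carbene to an alkyne (a cyclopropene forms). Partner A is `[Cl:5][C:4][Cl:3]`, which bears Cl3, C4 and Cl5, and partner B is `[CH:8]#[C:1]CC(=O)OCC`, which bears C1 and C8. On the board, C1 carries the methylene group attached to the ester, and C8 is the terminal carbon with its one hydrogen. C4-C1 and C4-C8 must both form for the three-membered ring to close.

The forecaster reasoned that positive character would gather on the more substituted carbon C1. The carbene carbon should then lean toward the bare end, so C4-C8 should be noticeably shorter than C4-C1 at the transition state. The forecaster judged a triple bond to be a poorer partner for the carbene than a double bond. Counted from the complex of the two partners, the free energy barrier should also carry the penalty of tying two fragments together. The forecaster concluded that a very reactive carbene in an exothermic reaction should reach an early transition state with both forming bonds still long.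

Now to the calculation. How high is the climb? First the convention: barriers are counted from the complex of the two partners; unless something else is named they are given in free energy (harmonic, 1 M), in the gas phase, at ωB97M-V/def2-TZVP//B3LYP-D3(BJ)/def2-SVP. The whole step comes with a reaction energy of -56.7 kcal/mol in free energy (harmonic, 1 M) between the minima at the two ends of the path at ωB97M-V/def2-TZVP//B3LYP-D3(BJ)/def2-SVP in the gas phase. Going through the levels, the barrier in free energy (harmonic, 1 M) above the complex of the two partners in the gas phase, always with the saddle point and the minima on both sides as optimised at B3LYP-D3(BJ)/def2-SVP, comes to 6.0 kcal/mol at B3LYP-D3(BJ)/def2-SVP, 6.6 kcal/mol at M06-2X/6-31G(d), 9.1 kcal/mol at ωB97X-D/def2-SVP, 10.1 kcal/mol at ωB97X-D/def2-TZVP and 10.0 kcal/mol at ωB97M-V/def2-TZVP. The blind forecast of 9.0 kcal/mol for the barrier in free energy (harmonic, 1 M) above the complex of the two partners at ωB97M-V/def2-TZVP//B3LYP-D3(BJ)/def2-SVP in the gas phase was 1.0 kcal/mol too low, which counts as a hit.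

Now we draw the saddle point, which has a single imaginary frequency of 308i cm-1. The optimised structure there has C4-C8 measuring 2.57 Å at the transition state. The forecast of 2.25 Å for C4-C8 was 0.32 Å too short. The other new bond has C4-C1 measuring 2.09 Å. The forecast of 2.55 Å for C4-C1 was 0.46 Å too long. For scale, we look down the path to C4-C8 measuring 1.46 Å at the product end of the path and C4-C1 measuring 1.46 Å. Next we watch the motion over the saddle point, where C4-C1 makes up 78% of the stretching of the two forming bonds in the imaginary mode.

What does it cost to distort the partners into this shape? The electronic distortion energy of partner B at B3LYP-D3(BJ)/def2-SVP in the gas phase, 4.1 kcal/mol, is larger than that of partner A, 0.3 kcal/mol. Their contact brings an electronic interaction energy of -7.2 kcal/mol between the two distorted partners at the transition state at B3LYP-D3(BJ)/def2-SVP in the gas phase.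

Now the electrons and the bonding, and here by bond order is meant the Wiberg bond order in the IAO basis, by charge the IAO charge, at B3LYP-D3(BJ)/def2-SVP. Charge has moved between the partners: partner A has taken up 0.14 e of charge at the transition state, and partner B has given up 0.14 e of charge at the transition state. The carbon framework at the saddle point shows a bond order of 0.29 for C4-C8 at the transition state and a bond order of 0.32 for C4-C1, alongside a bond order of 2.54 for C8-C1. The carbon-chlorine bonds on C4 stand at a bond order of 1.19 for Cl5-C4 and a bond order of 1.18 for C4-Cl3. Set against both ends of the path, on average the two forming bonds stand at 29% of their change in bond order. We also have a synchronicity of 0.95 at the transition state. C4-C1 and C4-C8 are about equally far along at the transition state. The path has a single stage. As for the place of the saddle point along the path, the blind forecast that the transition state would be early holds: the saddle point is early.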